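I write the step down as drawn: `c1cccc2C[N:8]([C@H](C(=O)OC)CC(C)C)Cc12.[CH3:2][Br:7]>>c1cccc2c1C[N+:8](C2)([CH3:2])[C@@H](CC(C)C)C(OC)=O.[Br-:7]`

N8-C2 has to form. C2-Br7 has to break. No other bond changes, so these two carry my whole problem. The step is a substitution of halide by a tertiary amine.

Now the neighbours of the reacting atoms. The substrate holds a five-membered ring fused to a benzene ring. N8 is a member of that ring. It has three carbon neighbours: two ring methylene carbons and the carbon that bears the ester group. That outer carbon is a stereocentre, and no bond to it changes in the step. In the bromomethane, C2 carries three hydrogens and Br7. In the products, N8 has four carbon neighbours and a formal positive charge, and Br7 is a bromide anion.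

That leaves me with open questions. How long are the two bonds at the saddle point? How far has each one changed there? Which partner gives electrons? How large is the barrier?

I take the lengths. The calculation gives C2-Br7 of length 1.94 Å at the start of the path. I set beside it lengths of 1.92 Å for N8-C2 and 2.52 Å for C2-Br7 at the transition state, and then N8-C2 measuring 1.51 Å in the path's last minimum.

Next, how far has each bond changed? I fix my terms: GFN2-xTB provided the Wiberg bond orders and the charges. I note an N8-C2 bond order of 0.41 at the transition state and a C2-Br7 bond order of 0.52.

Which partner gives electrons? The substrate has given up charge at the saddle point, and the bromomethane has taken up charge at the transition state.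

One question remains, the height. The geometries and energies stem from a neural network potential, OrbMol v2. For the energy I adopt this convention: the measure is gas-phase free energy (low modes treated after Grimme, at 298 K and 1 atm), from the complex of the two partners, if nothing else is said. The calculation puts the step at a 32.1 kcal/mol barrier. The path began from one starting conformer. The potential approximates ωB97M-V in def2-TZVPD.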